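In the larger partner of `CC(=O)c1ccc([C:10](=[O:6])[CH:7]=[C:2]=[O:4])cc1.[CH:1]#[CH:3]>>CC(=O)c1ccc(-[c:10]2[o:6][cH:1][cH:3][c:2](=[O:4])[cH:7]2)cc1`, C10 is a ketone carbon: it carries O6, C7 and an aryl ring, and that ring has an acetyl group para to C10. The step drawn here, read from left to right, is a [4+2] cycloaddition of an alpha-oxoketene with an alkyne to a 4H-pyran-4-one. C7 bears one hydrogen and stands between the ketone carbon C10 and the ketene carbon C2. C2 bears no hydrogen; its two neighbours are C7 and O4, with a double bond to each. The acetyl group stays as drawn on both sides of the arrow. The other partner, acetylene, `[CH:1]#[CH:3]`, has a triple bond between C1 and C3, and each of these carbons bears one hydrogen and nothing else.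

Two bonds form: O6-C1 joins the ketone oxygen to one end of the alkyne, and C2-C3 joins the ketene carbon to the other end. Within the larger partner, O6-C10 drops to a single bond, C10-C7 rises to a double bond, and C7-C2 drops to a single bond. C1-C3, triple in the acetylene, is a double bond as drawn in the product. No bond breaks as drawn, and every atom of both reactants stays in the product.

What is new in the product, `CC(=O)c1ccc(-[c:10]2[cH:7][c:2](=[O:4])[cH:3][cH:1][o:6]2)cc1`, is a six-membered ring of five carbons and one oxygen. O6 is the ring oxygen, C10 still bears the aryl ring, and C2 carries O4 as a ring ketone across the ring from O6.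

Geometries from B3LYP-D3(BJ)/def2-SVP; on them electronic energies in the gas phase, barriers from the separated molecules. The barrier of this step: 14.6 kcal/mol at B3LYP-D3(BJ)/def2-SVP; 22.5 kcal/mol at ωB97M-V/def2-TZVP; the move, +7.9 kcal/mol. In its class, 47 steps computed alike, the same change comes to +7.3 kcal/mol in the median and to between +6.1 kcal/mol and +8.3 kcal/mol in eight of ten: this step lies inside that span. Add the class's median to a barrier at B3LYP-D3(BJ)/def2-SVP: in eight of ten or more of these steps the sum lay within 1.2 kcal/mol of the barrier at ωB97M-V/def2-TZVP; on a next step of the class allow for as much. For this step too the sum came within the allowance: 21.9 kcal/mol, 0.6 kcal/mol from its barrier at ωB97M-V/def2-TZVP.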